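I start with what the drawing shows. One partner is `N[C:7](=O)[O:6]O`. Its carbon C7 carries an amino group and a carbonyl oxygen, and it is bonded to O6. O6 in turn carries a hydroxyl oxygen, so O6 is the inner atom of a peroxide unit. The other partner is `C/[CH:8]=[CH:4]/C`. C8 and C4 are the two alkene carbons, and each bears one methyl group and one hydrogen.

Now the product, `C[C@H:8]([C:7](N)=O)[C@H:4](C)[O:6]O`. The carbamoyl carbon sits on C8 and the hydroperoxy group sits on C4. I list the changes. C8-C7 forms. C4-O6 forms. C7-O6 breaks. C4-C8 drops to a single bond. The four reacting atoms C7, O6, C4 and C8 make a ring of four atoms at the transition state.

What would someone say who had only these drawings? The forecaster reasoned that O6 would reach for the alkene at the start. It reasoned that O6 could not keep three strong bonds, so its link to C7 should loosen as it attaches to C4. The forecaster pictured positive character building at C8, which the carbamoyl carbon would then capture. It expected the carbon-carbon bond to close in a second stage, behind the barrier region. The transition state should therefore be late, in the forecaster's view. The forecaster judged the alkene a weak nucleophile and the peroxide oxygen a weak electrophile, and it thought the cyclic four-atom arrangement awkward, so it expected the climb to be costly.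

I set the conventions and then walk the path. For energies, unless something else is named, an energy here is an electronic energy at B3LYP-D3(BJ)/def2-SVP in the gas phase, and a barrier is counted from the complex of the two partners. For the bonds, the bond orders are of Wiberg's kind, in the IAO basis.

I look at the reactant end, at the two gaps between the partners and at the bond from C7 to O6. There, at 2% of the stretch of the path in which the bonds change the electronic energy at B3LYP-D3(BJ)/def2-SVP in the gas phase is 23.1 kcal/mol above the complex of the two partners, with C8-C7 at 2.56 Å (bond order 0.03), C4-O6 at 2.38 Å (0.02), C7-O6 at 1.40 Å (0.92).

Next I want the top. Where is it? On the path's own scale, the transition state lies at 44% of the stretch of the path in which the bonds change. The blind forecast that the transition state would be late does not hold: judged by how far the bond changes have come, the transition state is central.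

How high is it? The calculation finds a 56.2 kcal/mol barrier in electronic energy above the complex of the two partners at B3LYP-D3(BJ)/def2-SVP in the gas phase. A single point on the same geometry yields a 59.0 kcal/mol barrier in electronic energy above the complex of the two partners at ωB97M-V/def2-TZVP//B3LYP-D3(BJ)/def2-SVP in the gas phase. As to the height, the blind forecast of 40.0 kcal/mol for the barrier in electronic energy above the complex of the two partners at B3LYP-D3(BJ)/def2-SVP in the gas phase came out 16.2 kcal/mol too low.

Now I ask how the three bonds are spread along the stretch. For the carbon-carbon bond, C8-C7 reaches half of its change at 44% of the stretch of the path in which the bonds change. For the new carbon-oxygen bond, C4-O6 reaches half of its change at 53% of that stretch. C7-O6 reaches half of its change at 52% of that stretch. Judged by these halfway points, the guess that C4-O6 would form before C8-C7 does not hold. Concerning the sequence, the blind forecast that C7-O6 would change before C8-C7 along the path has the numbers leaning against it: they put C8-C7 ahead, though not by enough on every measure for a firm call.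

And the shape of the whole path? The forecast that the path would run in two stages does not hold: the path runs in one stage.

I finish at the product end, looking at the same three distances again. Here at 99% of the stretch of the path in which the bonds change the electronic energy at B3LYP-D3(BJ)/def2-SVP in the gas phase is 6.7 kcal/mol above the complex of the two partners, with C8-C7 at 1.53 Å (bond order 0.93), C4-O6 at 1.49 Å (0.89), C7-O6 at 2.15 Å (0.09).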